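`C[Si:7](C)(C)[C:5](C1CCC1)=[O:6]`

Three methyl groups sit on the silicon Si7 and a cyclobutyl ring sits on the carbonyl carbon C5 in the step drawn as `C[Si:7](C)(C)[C:5](C1CCC1)=[O:6]>>C[Si:7](C)(C)[O:6][C:5]C1CCC1`. As drawn, from left to right, this step is a 1,2-shift of silicon from carbon to oxygen in an acylsilane. The reactant, `C[Si:7](C)(C)[C:5](C1CCC1)=[O:6]`, is the acylsilane itself. In it, C5 has three neighbours: Si7, O6 through a double bond, and the ring carbon that carries one hydrogen and joins the four-membered ring to the carbonyl group. O6 is terminal, bonded to C5 alone, and the four neighbours of Si7 are all carbon atoms: three methyl carbons and C5. The product, `C[Si:7](C)(C)[O:6][C:5]C1CCC1`, is a carbene with a trimethylsilyloxy group on the carbene carbon. Here O6 bridges Si7 and C5, and the neighbours of Si7 are the three methyl carbons and O6. As drawn, C5 has two neighbours, O6 and the ring carbon, and it bears no hydrogen and no formal charge. Si7-O6 is the new bond on the product side. Si7-C5 is lost. C5-O6 drops to a single bond. Reaction energies are differences between the reactant and the product, each at its lowest located minimum; the comparison is of electronic energies in the gas phase; one set of geometries, optimised at B3LYP-D3(BJ)/def2-SVP, serves both levels. This step's reaction energy is 28.5 kcal/mol at B3LYP/def2-SVP and 30.7 kcal/mol at B3LYP-D3(BJ)/def2-SVP: the reaction energy shifts by +2.2 kcal/mol. For this class (105 counted steps), the shift has a median of +1.8 kcal/mol, eight of ten from +0.9 kcal/mol to +2.8 kcal/mol; among those counted, this step lies inside that span. For a further step of this class, add 1.8 kcal/mol to the value at B3LYP/def2-SVP, and the result estimates that step's reaction energy at B3LYP-D3(BJ)/def2-SVP, give or take 1.0 kcal/mol (how far that span reaches from its median); what the margin covers is the shift's spread among the counted steps, not the error of either level. For this step the rule yields 28.5 kcal/mol plus 1.8 kcal/mol, that is 30.3 kcal/mol; the calculation at B3LYP-D3(BJ)/def2-SVP has 30.7 kcal/mol; the difference, 0.4 kcal/mol, is inside the margin.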